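Two bonds have to be made in `O=[C:7]=[C:4](Cl)Cl.COC(OC)[C:5]#[CH:1]>>COC(OC)[C:5]1=[CH:1][C:4](Cl)(Cl)[C:7]1=O`: C4-C1 and C7-C5. C4 is the carbon that carries both chlorine atoms, and C7 is the carbonyl carbon of the ketene; C1 is the alkyne carbon with the hydrogen, and C5 is the alkyne carbon joined to the carbon with the two methoxy groups. C4-C7 drops to a single bond. C5-C1 is drawn triple on the left and double on the right. The oxygen stays on C7, and the chlorine atoms stay on C4. The product holds a ring of four carbon atoms.

As drawn, from left to right, this step is a [2+2] cycloaddition of a ketene with an alkyne to a cyclobutenone.

What remains open is the height of the saddle point between these two ends, and what such a height means. How high is it? Does one number describe it, or does the answer depend on the kind of energy quoted? How far does the figure move at each stage, and in which direction?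

For the discussion that follows, unless something else is named, barriers are counted from the separated molecules and given in electronic energy, in the gas phase, at ωB97M-V/def2-TZVP//B3LYP-D3(BJ)/def2-SVP. The step faces a barrier of 18.5 kcal/mol at ωB97M-V/def2-TZVP//B3LYP-D3(BJ)/def2-SVP in the gas phase, in electronic energy, above the separated molecules.

Next come the vibrational terms, one kind of energy at a time. Zero-point energy is the vibrational energy that a molecule retains even in its lowest quantum state. With this term the step shows a barrier of 18.4 kcal/mol at ωB97M-V/def2-TZVP//B3LYP-D3(BJ)/def2-SVP in the gas phase, in electronic energy with zero-point energy, above the separated molecules. Going from electronic energy to electronic energy with zero-point energy at B3LYP-D3(BJ)/def2-SVP in the gas phase moves the barrier, counted from the separated molecules, by 0.1 kcal/mol: the two values count as about the same.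

Enthalpy is the next kind of energy on the way. Here the step shows a barrier of 18.3 kcal/mol at ωB97M-V/def2-TZVP//B3LYP-D3(BJ)/def2-SVP in the gas phase, in enthalpy, above the separated molecules. Going from electronic energy to enthalpy at B3LYP-D3(BJ)/def2-SVP in the gas phase moves the barrier, counted from the separated molecules, by 0.2 kcal/mol: the two values count as about the same.

What happens at the free energy? The harmonic treatment yields a barrier of 29.8 kcal/mol at ωB97M-V/def2-TZVP//B3LYP-D3(BJ)/def2-SVP in the gas phase, in free energy (harmonic, 1 atm), above the separated molecules. Going from electronic energy to free energy (harmonic, 1 atm) at B3LYP-D3(BJ)/def2-SVP in the gas phase raises the barrier, counted from the separated molecules, by 11.3 kcal/mol.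

How does the treatment of the low modes enter? The calculation arrives at a barrier of 31.6 kcal/mol at ωB97M-V/def2-TZVP//B3LYP-D3(BJ)/def2-SVP in the gas phase, in free energy (low modes after Grimme, 1 atm), above the separated molecules. Going from electronic energy to free energy (low modes after Grimme, 1 atm) at B3LYP-D3(BJ)/def2-SVP in the gas phase raises the barrier, counted from the separated molecules, by 13.1 kcal/mol.

The standard state is the last choice in this series. For the other standard state, the harmonic treatment yields a barrier of 28.0 kcal/mol at ωB97M-V/def2-TZVP//B3LYP-D3(BJ)/def2-SVP in the gas phase, in free energy (harmonic, 1 M), above the separated molecules. Going from electronic energy to free energy (harmonic, 1 M) at B3LYP-D3(BJ)/def2-SVP in the gas phase raises the barrier, counted from the separated molecules, by 9.5 kcal/mol. The low-mode treatment then yields a barrier of 29.7 kcal/mol at ωB97M-V/def2-TZVP//B3LYP-D3(BJ)/def2-SVP in the gas phase, in free energy (low modes after Grimme, 1 M), above the separated molecules. Going from electronic energy to free energy (low modes after Grimme, 1 M) at B3LYP-D3(BJ)/def2-SVP in the gas phase raises the barrier, counted from the separated molecules, by 11.2 kcal/mol.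

Where does the step lead? The path ends with a reaction energy of -51.0 kcal/mol at B3LYP-D3(BJ)/def2-SVP in the gas phase, in electronic energy, between the minima at the two ends of the path. The step has a reaction energy of -50.9 kcal/mol at ωB97M-V/def2-TZVP//B3LYP-D3(BJ)/def2-SVP in the gas phase, in electronic energy, between the minima at the two ends of the path.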